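`COC(=O)O[C:6]1=[C:2](OC)[CH2:7][C:1](=O)[O:5][CH2:3]1>>COC(=O)O[C:6]([C:2](OC)=[CH2:7])=[CH2:3].O=[C:1]=[O:5]`

`CCC[C:6]1=[C:2](OC)[CH2:7][C:1](=O)[O:5][CH2:3]1>>CCC[C:6]([C:2](OC)=[CH2:7])=[CH2:3].O=[C:1]=[O:5]`

As drawn, from left to right, either reaction is a retro-hetero-Diels-Alder loss of carbon dioxide from a 3,6-dihydro-2-pyranone to a diene.

The one change between the two structures is the group on C6: the methoxycarbonyloxy member has an oxygen there, carrying a carbonyl that ends in a methoxy group, and the propyl member has a plain three-carbon chain there. The rest is identical. Each starting material is a six-membered lactone. Walking round the ring: C1 is the carbonyl carbon, O5 the ring oxygen, then comes the methylene C3, then C6 and C2, joined by the ring's double bond, then the methylene C7, bonded to C1. C2 carries a methoxy group in both members. In both reactions two bonds break, C7-C1 and C3-O5, and the ring comes apart. C2-C6 drops to a single bond, and C7-C2 and C6-C3 each rise to a double bond. Neither broken bond touches C6, the atom with the changed group; it stands next to C3, one end of C3-O5. One product is carbon dioxide, built from C1, its carbonyl oxygen and O5, with O5-C1 rising to a double bond. The other is a diene with C7 and C3 as its methylene ends and C2 and C6 as its inner carbons.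

The energies at both levels rest on the geometries optimised at B3LYP-D3(BJ)/def2-SVP; a gap is called only where it is larger than 1.0 kcal/mol; for either member a barrier is the height above the reactant at its lowest located minimum; the kind of energy and the medium stay the same throughout: electronic energy, in the gas phase.

At B3LYP/def2-SVP, the methoxycarbonyloxy member has a barrier of 34.2 kcal/mol and the propyl member one of 30.1 kcal/mol, a gap of 4.1 kcal/mol with the propyl member as the lower.

The barriers at B3LYP-D3(BJ)/def2-SVP are 32.4 kcal/mol for the methoxycarbonyloxy member and 29.4 kcal/mol for the propyl member: the two lie 3.0 kcal/mol apart, and the propyl member has the lower barrier.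

With the change of level the methoxycarbonyloxy member's barrier moves by -1.8 kcal/mol and the propyl member's by -0.7 kcal/mol: the gap (the propyl member's barrier less the methoxycarbonyloxy member's) goes from -4.1 kcal/mol to -3.0 kcal/mol and so moves by 1.1 kcal/mol.

Across 387 counted pairs of 306 reactions in this class, the same change of level moves a barrier by 0.9 kcal/mol in the median and a pair's gap by 0.4 kcal/mol, sizes without sign; eight of ten gaps move by 1.0 kcal/mol or less; of the 253 pairs whose gap is called at B3LYP/def2-SVP, the order is kept at B3LYP-D3(BJ)/def2-SVP by 236, turned round by none and too close to call for 17; this pair is among those counted.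

Turning to a further pair of the class, what the gap is at B3LYP/def2-SVP serves as the estimate at B3LYP-D3(BJ)/def2-SVP, and 1.0 kcal/mol is what eight of ten keep within; the barriers themselves move at least twice as far: 0.9 kcal/mol in the median against 0.4 kcal/mol; these numbers leave aside how near either level comes to the truth.

Here the gap moves by 1.1 kcal/mol and so lies beyond the 1.0 kcal/mol that eight of ten keep; and the order stands: the lower barrier is the propyl member's at B3LYP/def2-SVP and at B3LYP-D3(BJ)/def2-SVP.

How often such an estimate holds was counted on some computed cases of the class; for further cases it may hold less often.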